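In `O=c1o[cH:4][cH:8][cH:2][cH:6]1.[CH:1]#[CH:5]>>O=C1O[C@H:4]2[CH:8]=[CH:2][C@@H:6]1[CH:1]=[CH:5]2`, the six-membered ring has its lactone carbonyl carbon bonded to C6 and its ring oxygen bonded to C4, while C2 and C8 carry hydrogen alone. In the partner, hydrogen is the only substituent on C1 and C5. As drawn, from left to right, this step is a Diels-Alder reaction of a 2-pyrone with an alkyne. Two new bonds form, C6-C1 and C4-C5. Within the old ring, C2-C8 rises to a double bond, C6-C2 drops to a single bond and C8-C4 drops to a single bond, while in the alkyne C1-C5 drops from a triple to a double bond.

The forecaster reasoned that engaging the ring's diene would cost delocalization energy and would raise the barrier. The forecaster judged the diene electron-poor and the alkyne unactivated. It thought no strong donor-acceptor pairing would lower the barrier. A diene locked in the reactive geometry should help, while bending the linear alkyne should hurt. The forecaster reasoned that forming two sigma bonds at the cost of pi bonds would release energy. It argued that lost delocalization and the new lactone-bridged skeleton would give back part of that gain.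

Unless something else is named, an energy here is an electronic energy at ωB97M-V/def2-TZVP on geometries from B3LYP-D3(BJ)/def2-SVP in the gas phase, and a barrier is counted from the separated molecules. The saddle point of this step has a barrier in electronic energy above the separated molecules at ωB97M-V/def2-TZVP//B3LYP-D3(BJ)/def2-SVP in the gas phase that comes to 23.3 kcal/mol. The blind forecast of 28.0 kcal/mol for the barrier in electronic energy above the separated molecules at ωB97M-V/def2-TZVP//B3LYP-D3(BJ)/def2-SVP in the gas phase was 4.7 kcal/mol too high.

Now the kinds of energy, one after the other. For the zero-point term, going from electronic energy to electronic energy with zero-point energy at B3LYP-D3(BJ)/def2-SVP in the gas phase moves the barrier, counted from the separated molecules, by 1.0 kcal/mol, which counts as about the same. The enthalpy of activation is the heat content of the saddle point minus that of the separated molecules, with zero-point and thermal energy and the pressure-volume term included. Next comes the enthalpy itself: going from electronic energy to enthalpy at B3LYP-D3(BJ)/def2-SVP in the gas phase moves the barrier, counted from the separated molecules, by 0.0 kcal/mol, which counts as about the same. The free energy brings a barrier in free energy (harmonic, 1 atm) above the separated molecules at ωB97M-V/def2-TZVP//B3LYP-D3(BJ)/def2-SVP in the gas phase that comes to 34.8 kcal/mol. For the low modes, going from electronic energy to free energy (low modes after Grimme, 1 atm) at B3LYP-D3(BJ)/def2-SVP in the gas phase raises the barrier, counted from the separated molecules, by 11.5 kcal/mol. For the standard state, going from electronic energy to free energy (harmonic, 1 M) at B3LYP-D3(BJ)/def2-SVP in the gas phase raises the barrier, counted from the separated molecules, by 9.6 kcal/mol.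

The same structures can then be passed to other levels. With the saddle point and the minima on both sides kept as optimised at B3LYP-D3(BJ)/def2-SVP, the barrier in electronic energy above the separated molecules in the gas phase comes to 19.6 kcal/mol at B3LYP-D3(BJ)/def2-SVP, 18.6 kcal/mol at B3LYP-D3(BJ)/6-31G(d), 22.3 kcal/mol at B3LYP-D3(BJ)/def2-TZVP, 24.8 kcal/mol at ωB97X-D/6-311+G(d,p) and 23.3 kcal/mol at ωB97M-V/def2-TZVP.

Continuum solvent comes last. For toluene, going from the gas phase to a conductor-like polarizable continuum model of toluene at B3LYP-D3(BJ)/def2-SVP, in electronic energy, moves the barrier, counted from the separated molecules, by 0.5 kcal/mol, which counts as about the same. For acetonitrile, going from the gas phase to a conductor-like polarizable continuum model of acetonitrile at B3LYP-D3(BJ)/def2-SVP, in electronic energy, moves the barrier, counted from the separated molecules, by 0.9 kcal/mol, which counts as about the same.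

The step closes with a reaction energy of -39.2 kcal/mol in electronic energy between the separate, relaxed molecules of the two sides at ωB97M-V/def2-TZVP//B3LYP-D3(BJ)/def2-SVP in the gas phase. The blind forecast of -20.0 kcal/mol for the reaction energy in electronic energy between the separate, relaxed molecules of the two sides at ωB97M-V/def2-TZVP//B3LYP-D3(BJ)/def2-SVP in the gas phase was 19.2 kcal/mol too high. The path itself has a reaction energy of -35.4 kcal/mol in electronic energy between the minima at the two ends of the path at ωB97M-V/def2-TZVP//B3LYP-D3(BJ)/def2-SVP in the gas phase.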